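`c12[CH2:3][N:4]([CH2:6]Cc2cccc1)[C:7]([C@@H:5]([NH2:2])C1CCCCC1)=[O:1]`

We start at C7-N4, the bond that joins the carbonyl carbon to the ring nitrogen, and we write the whole molecule on the board: `c12[CH2:3][N:4]([CH2:6]Cc2cccc1)[C:7]([C@@H:5]([NH2:2])C1CCCCC1)=[O:1]`. No bond forms or breaks: this is a turn about the carbon-nitrogen bond in a tertiary amide. On the nitrogen end, N4 sits in a saturated ring fused to a benzene ring, and it carries C3 and C6, the methylene carbons of that ring. These are distinct neighbours: C3 is bonded directly to the benzene ring, while C6 reaches it through a further methylene. On the carbonyl end, C7 holds O1 and C5, and C5 is a stereocentre that bears the primary amino group at N2 and a cyclohexyl ring. Geometries and energies were computed with OrbMol v2, which is a neural network potential. The drawing leaves us several questions. Which ring carbon faces O1 at each end of the turn? Where do C3 and C6 go at the top? Does the bond stretch on the way over, and does N4 keep its shape? Does the neighbouring C5-C7 bond stay put? What does the passage cost?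

In the form it leaves C6 stands on the side of O1, and in the form it reaches C3 does. The dihedral angle O1-C7-N4-C6 is about 15° in the form it leaves, 60° in the transition structure and about 155° in the form it reaches. The torsion O1-C7-N4-C3 moves from about 165° in the form it leaves to -61° in the transition structure and to about -5° in the form it reaches. We now stop the motion at its top: at the transition state both groups on N4 lean toward O1, one on each face of the carbonyl plane. Next we put the ruler on the bonds. In the form it leaves C7-N4 is 1.37 Å, at the saddle point 1.45 Å, in the form it reaches 1.37 Å. C7-O1 is 1.22 Å in the form it leaves, 1.20 Å at the saddle point and 1.22 Å in the form it reaches. In the form it leaves C7-C5 is 1.53 Å, at the saddle point 1.52 Å, in the form it reaches 1.54 Å. The sum of the three bond angles at N4 reads about 330° at the saddle, against 354° in the form it leaves and 356° in the form it reaches. C5-C7 turns as well on the way: the dihedral angle N2-C5-C7-O1 moves from about -100° through -134° at the transition state to about 150°.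

The potential imitates ωB97M-V in def2-TZVPD. With the shapes on the board, we turn to the energies. The zero is the first minimum, in gas-phase electronic energy. Our path from the first form climbs to a saddle point 13.2 kcal/mol above the start. The barrier comes from one initial conformer. The end lies 3.6 kcal/mol above the start. We also write down a return barrier of 9.6 kcal/mol. We mark one further route on the board. Just one of the two ways over the top was calculated.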